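`C[C@@H:4]1[CH:9]=[C:1](c2ccc(C#N)cc2)[CH2:3][N:8]=[N:2]1`

Take nothing on trust, not even the drawing. Two bonds have to break, C4-N2 and C3-N8, and the step as drawn is `C[C@@H:4]1[CH:9]=[C:1](c2ccc(C#N)cc2)[CH2:3][N:8]=[N:2]1>>C/[CH:4]=[CH:9]/[C:1](c1ccc(C#N)cc1)=[CH2:3].[N:8]#[N:2]`.

The step drawn here, read from left to right, is a retro-Diels-Alder loss of dinitrogen from a 3,6-dihydropyridazine to a diene.

Check that against the atoms. Count the ring of the reactant: it has six members, four carbons and two nitrogens. C4 carries a methyl group and is joined to N2 and C9. C1 carries a benzene ring bearing a cyano group and is double-bonded to C9. C3 is a methylene group between C1 and N8. N8 and N2 are joined by a double bond.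

Now read the right side of the arrow. C4-C9 rises to a double bond. C1-C3 rises to a double bond. C9-C1 drops to a single bond. N8-N2 becomes the triple bond of dinitrogen. The chain of C4, C9, C1 and C3 stays in one piece as the diene, with the methyl group on C4 and the cyano-bearing benzene ring on C1. Neither the methyl group nor the cyano group has a bond that breaks as drawn.

A drawing carries no energy and no distance. Two definitions, then. Barriers are counted from the minimum at the reactant end of the path; unless something else is named they are given in electronic energy, in the gas phase, at B3LYP-D3(BJ)/def2-SVP. By bond order is meant the Wiberg bond order in the IAO basis.

Follow the path from the reactant end and stop on C4-N2 and C3-N8: how long are they, and what are their bond orders? 26% into the stretch of the path in which the bonds change, the electronic energy at B3LYP-D3(BJ)/def2-SVP in the gas phase stands at 8.6 kcal/mol above the minimum at the reactant end of the path; C4-N2 is 1.89 Å long (bond order 0.55), C3-N8 is 1.74 Å long (0.67).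

Where does the transition state lie? The transition state comes at 27% of the stretch of the path in which the bonds change.

How far have the two breaking bonds come at that transition state? The two breaking bonds have made 37% of their change in bond order at the transition state, on average: by that measure (under 40% early, over 60% late) it is early; where it lies on the way, in per cent of the stretch, is another measure.

And how high is the barrier that a sceptic is asked to accept? The calculation gives a barrier in electronic energy above the minimum at the reactant end of the path at B3LYP-D3(BJ)/def2-SVP in the gas phase that comes to 8.6 kcal/mol. Beside it stands a barrier in electronic energy above the minimum at the reactant end of the path at ωB97M-V/def2-TZVP//B3LYP-D3(BJ)/def2-SVP in the gas phase that comes to 12.0 kcal/mol.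

The path runs in one stage.

Now C4-N2 and C3-N8 once more, past the transition state: how long are they, and where does the energy stand? 75% into the stretch of the path in which the bonds change, the electronic energy at B3LYP-D3(BJ)/def2-SVP in the gas phase stands at 12.7 kcal/mol below the minimum at the reactant end of the path; C4-N2 is 2.32 Å long (bond order 0.10), C3-N8 is 2.28 Å long (0.12).

The point at 75% of that stretch is not the path's end: its energy stands 18.7 kcal/mol above the minimum at the product end of the path. The two ends of the path differ by a reaction energy of -31.4 kcal/mol in electronic energy between the minima at the two ends of the path at B3LYP-D3(BJ)/def2-SVP in the gas phase.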